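In `CC(C)[C:8]#[N+:9][O-:2].CN(C)[C:5]#[N:6]>>CC(C)[c:8]1[n:9][o:2][c:5](N(C)C)[n:6]1` two bonds have to be made, C8-N6 and O2-C5, and none of the drawn connections has to break. C8, N9 and O2 stay joined in their chain, and C5 stays joined to N6. The step drawn here, read from left to right, is a 1,3-dipolar cycloaddition of a nitrile oxide to a cyano group. Partner A is `CC(C)[C:8]#[N+:9][O-:2]`, which bears O2, C8 and N9, and partner B is `CN(C)[C:5]#[N:6]`, which bears C5 and N6. The right-hand side is a five-membered ring running C8, N9, O2, C5, N6 and back to C8. An isopropyl group stands on C8 and a dimethylamino group on C5, so each end of the new ring carries a substituent from the start.

A careful reader needs several things settled from here. Is there an intermediate on the way, or a single passage? How long are the new bonds at the saddle point? How much bonding does each carry there, and what has happened to the old bonds? Only then is it sensible to ask about energies.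

The intermediate comes up for checking straight away: the path runs in one stage. Next, the geometry. The optimised saddle point has 1.97 Å for C8-N6 and 2.38 Å for O2-C5 at the transition state. For comparison, the finished ring has C8-N6 measuring 1.37 Å at the product end of the path and O2-C5 measuring 1.34 Å.

A length is one measure of a bond, and a sceptic wants a second. By bond order is meant the Wiberg bond order in the IAO basis, by charge the IAO charge, at B3LYP-D3(BJ)/def2-SVP. The calculation finds a C8-N6 bond order of 0.36 at the transition state and an O2-C5 bond order of 0.16. What of the bonds already present in the partners? Those stand at an N9-O2 bond order of 1.30, a C8-N9 bond order of 2.10 and an N6-C5 bond order of 2.49.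

How far has each new bond travelled between its two ends? C8-N6 stands at 29% of its change in bond order, and O2-C5 stands at 14% of its change in bond order. As for the sequence, along the path O2-C5 lags behind C8-N6. Where, then, does the saddle point lie between reactants and product? The two forming bonds have made 22% of their change in bond order on average at the transition state, and the saddle point is early.

Which pairing of frontier orbitals lies closer in energy, given these two partners? The gap from the HOMO of partner B to the LUMO of partner A at B3LYP-D3(BJ)/def2-SVP, 7.2 eV, is smaller than the gap from the HOMO of partner A to the LUMO of partner B at B3LYP-D3(BJ)/def2-SVP, 7.7 eV.

Now the height of the climb. Unless something else is named, barriers are counted from the separated molecules and given in free energy (low modes after Grimme, 1 atm), in the gas phase, at ωB97M-V/def2-TZVP//B3LYP-D3(BJ)/def2-SVP. For this step the calculation gives a barrier of 25.2 kcal/mol at ωB97M-V/def2-TZVP//B3LYP-D3(BJ)/def2-SVP in the gas phase, in free energy (low modes after Grimme, 1 atm), above the separated molecules.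

What does it cost, in electronic energy, to bend each partner into its saddle-point shape, and what comes back once they interact? The 25.1 kcal/mol of electronic energy to distort partner A, the 3.4 kcal/mol of electronic energy to distort partner B and the electronic interaction energy of -20.1 kcal/mol between them add up to the barrier of 8.4 kcal/mol in electronic energy above the separated molecules at B3LYP-D3(BJ)/def2-SVP in the gas phase.

One question remains: where does the step end once the ring has closed? The calculation places the product at a -51.4 kcal/mol reaction energy at ωB97M-V/def2-TZVP//B3LYP-D3(BJ)/def2-SVP in the gas phase, in free energy (low modes after Grimme, 1 atm), between the separate, relaxed molecules of the two sides.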